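`C[CH:4]=[CH2:8].[CH3:5][CH:3]=[CH2:1]`

On seeing two copies of one small alkene, the forecaster thought of a thermal ene reaction. The forecaster pictured one molecule lending an allylic hydrogen and the far end of its double bond, and the other was expected to take both up across its own double bond.

What do the drawn structures say by themselves? Partner A is `C=CC`, which bears C1, C3, C5 and H5, and partner B is `C=CC`, which bears C4 and C8. The whole step is `C[CH:4]=[CH2:8].[CH3:5][CH:3]=[CH2:1]>>C[CH:4]([CH3:8])[CH2:1][CH:3]=[CH2:5]`, and the product is `[CH2:5]=[CH:3][CH2:1][CH:4](C)[CH3:8]`. C4-C1 forms and C8-H5 forms, while C5-H5 breaks. C3-C5 rises to a double bond. C1-C3 drops to a single bond, and so does C4-C8. The atoms C1, C3, C5, H5, C8 and C4 close a ring of six at the saddle point.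

How high should the climb be? The forecaster reasoned that nothing on the accepting alkene would help the hydrogen across or polarise the double bond, so the barrier was expected to lie above that of an activated ene reaction. The forecaster judged that the methyl group on C4 would change the outcome only slightly.

What should the geometry look like? The forecaster expected the new carbon-carbon bond to be still long at the saddle point, while the migrating hydrogen should stand roughly midway between its two carbons. The forecaster assumed that the step would release only some energy and that the bonds would be partly made, so the saddle point should sit centrally.

Now the calculation, beginning with geometry. The carbon-carbon contact has to be known at both ends of its change: the optimised saddle point has C4-C1 at 2.16 Å at the transition state, against C4-C1 at 1.55 Å at the product end of the path. The blind forecast of 2.12 Å for C4-C1 at the transition state is 0.04 Å shorter than the calculated value and counts as a hit.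

Where is the hydrogen? Its old bond starts as C5-H5 at 1.10 Å at the reactant end of the path and is found as C5-H5 at 1.35 Å at the transition state. On this length, the forecast of 1.36 Å for C5-H5 is 0.01 Å longer than the calculated value and counts as a hit. Its new bond appears as C8-H5 at 1.44 Å.

Which motion carries the system over the top? The saddle point has a single imaginary frequency of 1268i cm-1. Within that mode, C8-H5 makes up 52% of the stretching of the three forming and breaking bonds in the imaginary mode, and C5-H5 makes up 46% of the stretching of the three forming and breaking bonds in the imaginary mode. For the carbon-carbon contact, C4-C1 makes up 1% of the stretching of the three forming and breaking bonds in the imaginary mode.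

Lengths alone do not tell how far a bond has come, and a measure has to be agreed: the charges are IAO charges and the bond orders are of Wiberg's kind, in the IAO basis, at B3LYP-D3(BJ)/def2-SVP. By that measure, C8-H5 has made 44% of its change in bond order at the transition state, C4-C1 has made 44% of its change in bond order, and C5-H5 has made 47% of its change in bond order. Over the whole set, the three forming and breaking bonds have made 45% of their change in bond order on average. As to the place of the saddle point on the path, the blind forecast that the transition state would be central holds: this is a central transition state.

Does charge pass between the molecules? In the computed populations, partner A has given up 0.05 e of charge at the transition state.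

The energy remains, and its convention comes before any value: unless something else is named, an energy here is an electronic energy at ωB97M-V/def2-TZVP on geometries from B3LYP-D3(BJ)/def2-SVP in the gas phase, and a barrier is counted from the separated molecules. What does bending each molecule cost? At the level of the geometries, the 33.0 kcal/mol of electronic energy to distort partner A, the 15.7 kcal/mol of electronic energy to distort partner B and the electronic interaction energy of -19.4 kcal/mol between them add up to the barrier of 29.3 kcal/mol in electronic energy above the separated molecules at B3LYP-D3(BJ)/def2-SVP in the gas phase. The single-point energy on those geometries yields a barrier in electronic energy above the separated molecules at ωB97M-V/def2-TZVP//B3LYP-D3(BJ)/def2-SVP in the gas phase that comes to 36.7 kcal/mol. The blind forecast of 35.0 kcal/mol for the barrier in electronic energy above the separated molecules at ωB97M-V/def2-TZVP//B3LYP-D3(BJ)/def2-SVP in the gas phase lies 1.7 kcal/mol under the calculated value and counts as a hit.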